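A: Take the step as drawn: `C/[C:9](=[N:4]\C1CC1)[N-:6][N+:7]#[C:1]c1ccccc1Cl>>C[c:9]1[n:4](C2CC2)[c:1](-c2ccccc2Cl)[n:7][n:6]1`. C1 carries a phenyl ring with a chlorine on its ortho carbon, and it is bonded to N7, the positively charged nitrogen of the chain. N4 carries a cyclopropyl group and is double-bonded to C9, which bears a methyl group. N6 holds the negative charge and links N7 to C9.

B: What has to happen between those two ends of the chain?

A: C1-N4 forms. The product as drawn holds a five-membered ring. In a drawing with localised bonds, N6-C9 rises to a double bond, C1-N7 drops from a triple to a double bond and C9-N4 drops to a single bond. As drawn, from left to right, this step is a ring closure of an N-imidoyl nitrile imine to a 4H-1,2,4-triazole.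

B: Then the questions are open. How high is the saddle point on the way there? From which zero is it counted? How far does the number move with the level and with the medium?

A: We fix the convention now: unless the sentence names something else, read every energy as electronic energy at ωB97M-V/def2-TZVP on geometries from B3LYP-D3(BJ)/def2-SVP in the gas phase and every barrier as measured from the reactant at its lowest located minimum. The calculation finds a barrier that comes to 4.8 kcal/mol above the reactant at its lowest located minimum, in electronic energy at ωB97M-V/def2-TZVP//B3LYP-D3(BJ)/def2-SVP in the gas phase.

B: This is one molecule throughout. Is the minimum at the reactant end of the path a starting point of its own?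

A: It is. The saddle point also stands at a barrier that comes to 4.8 kcal/mol above the minimum at the reactant end of the path, in electronic energy at ωB97M-V/def2-TZVP//B3LYP-D3(BJ)/def2-SVP in the gas phase.

B: Now the level. What do other levels give for this saddle point?

A: Level after level on the same structures (the saddle point and the minima on both sides, from B3LYP-D3(BJ)/def2-SVP), the barrier in electronic energy above the reactant at its lowest located minimum in the gas phase reads 5.9 kcal/mol at B3LYP-D3(BJ)/def2-SVP, 7.1 kcal/mol at B3LYP/6-31G(d), 5.7 kcal/mol at B3LYP-D3(BJ)/def2-TZVP, 7.6 kcal/mol at M06-2X/def2-TZVP and 4.8 kcal/mol at ωB97M-V/def2-TZVP.

B: And how does each shift look against the level of the geometries?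

A: Start with the smaller basis set: in electronic energy in the gas phase, the change from B3LYP-D3(BJ)/def2-SVP to B3LYP/6-31G(d)//B3LYP-D3(BJ)/def2-SVP raises the barrier, counted from the reactant at its lowest located minimum, by 1.2 kcal/mol (this shift includes the effect of dropping the dispersion correction). Next, in electronic energy in the gas phase, the change from B3LYP-D3(BJ)/def2-SVP to B3LYP-D3(BJ)/def2-TZVP//B3LYP-D3(BJ)/def2-SVP moves the barrier, counted from the reactant at its lowest located minimum, by 0.2 kcal/mol: the two values count as about the same. Then comes the other functional: in electronic energy in the gas phase, the change from B3LYP-D3(BJ)/def2-SVP to M06-2X/def2-TZVP//B3LYP-D3(BJ)/def2-SVP raises the barrier, counted from the reactant at its lowest located minimum, by 1.7 kcal/mol.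

B: What does a continuum medium do to the count?

A: Two models of acetonitrile come first. At B3LYP-D3(BJ)/def2-SVP, in electronic energy, a conductor-like polarizable continuum model of acetonitrile in place of the gas phase moves the barrier, counted from the reactant at its lowest located minimum, by 0.4 kcal/mol: the two values count as about the same. At B3LYP-D3(BJ)/def2-SVP, in electronic energy, the SMD (solvation model based on density) continuum model of acetonitrile in place of the gas phase moves the barrier, counted from the reactant at its lowest located minimum, by 0.1 kcal/mol: the two values count as about the same. Two models of toluene come next. At B3LYP-D3(BJ)/def2-SVP, in electronic energy, a conductor-like polarizable continuum model of toluene in place of the gas phase moves the barrier, counted from the reactant at its lowest located minimum, by 0.2 kcal/mol: the two values count as about the same. At B3LYP-D3(BJ)/def2-SVP, in electronic energy, the SMD (solvation model based on density) continuum model of toluene in place of the gas phase moves the barrier, counted from the reactant at its lowest located minimum, by 0.5 kcal/mol: the two values count as about the same.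

B: Where does the step lead, once the ring has closed?

A: The step has a reaction energy of -53.1 kcal/mol between the minima at the two ends of the path, in electronic energy at B3LYP-D3(BJ)/def2-SVP in the gas phase. It has a reaction energy of -62.9 kcal/mol between the minima at the two ends of the path, in electronic energy at ωB97M-V/def2-TZVP//B3LYP-D3(BJ)/def2-SVP in the gas phase.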